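Let us start with the bonds, and you can follow them on the labelled drawing: `[CH:7]#[N+:5][CH2-:6].CC/[CH:9]=[CH:1]/C=O>>CC[C@@H:9]1[CH2:6][N:5]=[CH:7][C@H:1]1C=O`. Two new bonds have to be made. C7-C1 forms, and C6-C9 forms. Nothing in the drawing is cut outright. The double bond C1-C9 drops to a single bond, and the triple bond N5-C7 drops to a double bond.

Now look at who carries these atoms. The three-atom partner is `[CH:7]#[N+:5][CH2-:6]`: C7 at one end, N5 in the middle with the formal positive charge, and C6 at the other end as the methylene carbon with the formal negative charge. The other partner is `CC/[CH:9]=[CH:1]/C=O`. Here C1 bears the aldehyde group and C9 bears the ethyl group. Join C7 to C1 and C6 to C9, and a ring closes. Count the ring in the product `CC[C@@H]1CN=C[C@H]1C=O` and you find five members, four carbons and one nitrogen.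

What is open? Three things. Where on the path does the transition state lie? How high is it? And where along the path does each of the two new bonds reach the midpoint of its change?

Before any figure, two conventions. On the energies, what follows is electronic energy at B3LYP-D3(BJ)/def2-SVP in the gas phase wherever nothing else is named, with each barrier counted from the complex of the two partners. On the bonding, the bond orders are of Wiberg's kind, in the IAO basis and the charges are IAO charges.

Begin at the reactant end and look at the two gaps between the partners, the one from C7 to C1 and the one from C6 to C9. In the calculation, at 4% of the stretch of the path in which the bonds change the electronic energy at B3LYP-D3(BJ)/def2-SVP in the gas phase is 3.6 kcal/mol above the complex of the two partners, with C7-C1 at 2.82 Å (bond order 0.05), C6-C9 at 2.78 Å (0.07).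

Where is the top? The transition state comes at 34% of the stretch of the path in which the bonds change. Keep your eye on the same two gaps there: at 34% of the stretch of the path in which the bonds change the electronic energy at B3LYP-D3(BJ)/def2-SVP in the gas phase is 7.0 kcal/mol above the complex of the two partners, with C7-C1 at 2.51 Å (bond order 0.18), C6-C9 at 2.39 Å (0.27). How is such a position to be named? Judged by how far the bond changes have come, the transition state is early. At the saddle point, the aldehyde's carbonyl group is s-trans to the reacting double bond C1-C9.

How high is that, stated as a barrier? The geometry's own method yields a barrier in electronic energy above the complex of the two partners at B3LYP-D3(BJ)/def2-SVP in the gas phase that comes to 7.0 kcal/mol. A second method on the same geometry yields a barrier in electronic energy above the complex of the two partners at ωB97M-V/def2-TZVP//B3LYP-D3(BJ)/def2-SVP in the gas phase that comes to 8.9 kcal/mol.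

Next question: is there a resting place between the two bond formations? As computed, the path runs in one stage.

And the two new bonds, taken one by one? For the bond at the aldehyde-bearing carbon, C7-C1 reaches half of its change at 60% of the stretch of the path in which the bonds change. For the bond at the ethyl-bearing carbon, C6-C9 reaches half of its change at 49% of that stretch.

Now go to the product end. Look once again at the two distances, which by now are the ring's own bonds, and at the energy that goes with them. At the close of the path, at 100% of the stretch of the path in which the bonds change the electronic energy at B3LYP-D3(BJ)/def2-SVP in the gas phase is 50.6 kcal/mol below the complex of the two partners, with C7-C1 at 1.68 Å (bond order 0.89), C6-C9 at 1.62 Å (0.96).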